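How high is the barrier when `CC/[CH:3]=[N+:6](\C)[CH2-:7].C[C:2](CC#N)=[CH2:5]>>CC[C@H:3]1[N:6](C)[CH2:7][C@@:2](C)(CC#N)[CH2:5]1` runs from left to right, and what does its transition state look like?

The forecaster thought that the molecule with the charged nitrogen N6 would be rich in electrons, since only alkyl groups stood on N6 and C3. Before we follow that thought further, let us get the names straight and read the drawing. As drawn, from left to right, this step is a 1,3-dipolar cycloaddition of an azomethine ylide to an alkene. To keep the two molecules apart, partner A is `[CH2-:7]/[N+:6](C)=[CH:3]/CC`, which bears C3, N6 and C7, and partner B is `[CH2:5]=[C:2](C)CC#N`, which bears C2 and C5. Two bonds form, C3-C5 and C7-C2, and the product holds a ring of five atoms: C3, N6, C7, C2 and C5. In that ring C2 carries a methyl group and a cyanomethyl group, C3 carries an ethyl group, and N6 keeps its methyl group. C5 and C7 are both methylene ends.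

Now back to the forecaster's train of thought. The forecaster reasoned that partner A would have a high-lying filled orbital. The forecaster judged the pull of the cyano group on the double bond of partner B to be weak, since one carbon stood between them. It reasoned that the main interaction would run from the filled orbital of partner A into the empty orbital of partner B. The forecaster concluded that the gap between those two orbitals should decide the height of the barrier. The lengths were argued from the substituents. The forecaster reasoned that C2 would be the harder end to reach, since it would become a quaternary centre. The C7-C2 bond should therefore lag, and C3-C5 should be the shorter of the two at the transition state. The forecaster expected a strongly exothermic step, since two pi bonds would become two sigma bonds and a ring. It reasoned that the transition state should therefore lie early, with long forming bonds.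

Let us open the calculation with one convention: unless something else is named, an energy here is an enthalpy at ωB97M-V/def2-TZVP on geometries from B3LYP-D3(BJ)/def2-SVP in the gas phase and a barrier is counted from the separated molecules. The orbitals of the separate partners make a good starting point. Partner A has the HOMO of partner A at -4.0 eV at B3LYP-D3(BJ)/def2-SVP and the LUMO of partner A at 0.0 eV at B3LYP-D3(BJ)/def2-SVP. Partner B has the HOMO of partner B at -7.4 eV at B3LYP-D3(BJ)/def2-SVP and the LUMO of partner B at -0.1 eV at B3LYP-D3(BJ)/def2-SVP. Set side by side, the gap from the HOMO of partner A to the LUMO of partner B at B3LYP-D3(BJ)/def2-SVP, 3.9 eV, is smaller than the gap from the HOMO of partner B to the LUMO of partner A at B3LYP-D3(BJ)/def2-SVP, 7.4 eV.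

Now the energies, taking the whole step before the climb. The step as a whole carries a -75.9 kcal/mol reaction energy at ωB97M-V/def2-TZVP//B3LYP-D3(BJ)/def2-SVP in the gas phase, in enthalpy, between the separate, relaxed molecules of the two sides. The saddle point comes with a 2.6 kcal/mol barrier at ωB97M-V/def2-TZVP//B3LYP-D3(BJ)/def2-SVP in the gas phase, in enthalpy, above the complex of the two partners. The same saddle point also carries a -3.7 kcal/mol barrier at ωB97M-V/def2-TZVP//B3LYP-D3(BJ)/def2-SVP in the gas phase, in enthalpy, above the separated molecules. The blind forecast of 11.0 kcal/mol for the barrier in enthalpy above the separated molecules at ωB97M-V/def2-TZVP//B3LYP-D3(BJ)/def2-SVP in the gas phase lies 14.7 kcal/mol over the calculated value. The minus sign means that the saddle point lies below the separated molecules, which first bind to a complex 6.3 kcal/mol below them.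

What does it cost each molecule to take on its shape at that point? On this question, the electronic distortion energy of partner A at B3LYP-D3(BJ)/def2-SVP in the gas phase, 4.3 kcal/mol, and that of partner B, 5.3 kcal/mol, are about the same. Once bent, the two partners meet with an electronic interaction energy of -17.7 kcal/mol between the two distorted partners at the transition state at B3LYP-D3(BJ)/def2-SVP in the gas phase.

Turn now to the geometry of the saddle point, one bond at a time. The optimised structure has a C3-C5 distance of 2.47 Å at the transition state. The forecast of 2.22 Å for C3-C5 is 0.25 Å shorter than the calculated value. The other forming bond stands at a C7-C2 distance of 2.58 Å. The forecast of 2.45 Å for C7-C2 is 0.13 Å shorter than the calculated value and counts as a hit. For scale, the path ends with a C3-C5 distance of 1.54 Å at the product end of the path and a C7-C2 distance of 1.58 Å.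

Distances are one gauge of progress, and there is a second. A note on terms comes next: the charges are IAO charges and the bond orders are of Wiberg's kind, in the IAO basis, at B3LYP-D3(BJ)/def2-SVP. The two new bonds show a bond order of 0.23 for C3-C5 at the transition state and a bond order of 0.21 for C7-C2. Within the partners themselves the structure has a bond order of 1.35 for C3-N6, a bond order of 1.67 for C5-C2 and a bond order of 1.31 for C7-N6. Charge has moved between the molecules as well: partner A has given up 0.15 e of charge at the transition state, and partner B has taken up 0.15 e of charge at the transition state.

Now we can ask how far along the path this structure stands. Measured against the product, C3-C5 stands at 20% of its change in bond order at the transition state, and C7-C2 stands at 19% of its change in bond order. At the transition state, C3-C5 and C7-C2 are about equally far along, with a synchronicity of 0.96 at the transition state. For the pair, the two forming bonds have made 19% of their change in bond order on average at the transition state. The blind forecast that the transition state would be early holds: the transition state is early.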